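`C[N+:3]([C-:5](c1ccccc1F)[CH:6]=[CH2:4])=[CH2:7]>>C[N:3]1[C:5](c2ccccc2F)=[CH:6][CH2:4][CH2:7]1`

`C[N+:3]([C-:5](c1cccc(C(F)(F)F)c1)[CH:6]=[CH2:4])=[CH2:7]>>C[N:3]1[C:5](c2cccc(C(F)(F)F)c2)=[CH:6][CH2:4][CH2:7]1`

One class holds both reactions shown: taken from left to right as drawn, either one is a 1,5-electrocyclisation of a C-vinyl azomethine ylide.

The single change between the two structures is the aryl group on C5: the 2-fluorophenyl member carries a fluorine atom on the benzene carbon adjacent to the carbon attached to C5, and the 3-(trifluoromethyl)phenyl member carries a trifluoromethyl group on a benzene carbon two bonds from that attachment carbon. The left-hand side of each reaction is an open chain. There, N3 bears a methyl group, a formal positive charge and a double bond to the methylene carbon C7, while C5, bonded to N3, bears a formal negative charge, the aryl group and a vinyl group made up of C6 and C4. The right-hand side of each reaction is an uncharged five-membered ring of one nitrogen and four carbons. Its atoms run N3, C5, C6, C4, C7 and back to N3. The bond that the right-hand side has and the left-hand side lacks is C4-C7, which closes this ring. No pair of atoms bonded on the left-hand side is unbonded on the right-hand side. C5-C6 rises to a double bond, N3-C7 drops to a single bond, and C6-C4 drops to a single bond. On both sides the aryl group stands directly on C5, an atom of C5-C6, and two bonds from each of C4 and C7. The fluorine atom and the trifluoromethyl group stand further off, on the benzene ring.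

Which member has the lower, that is the more negative, reaction energy is said only for differences above 1.0 kcal/mol; one definition serves both members: right-hand side less left-hand side, taken between the reactant and the product, each at its lowest located minimum; at neither level is a structure relaxed again: reactants and products stand as optimised at B3LYP-D3(BJ)/def2-SVP; gas phase and electronic energy are common to the four reaction energies.

At B3LYP/def2-SVP the 2-fluorophenyl member shows a reaction energy of -37.4 kcal/mol, the 3-(trifluoromethyl)phenyl member one of -38.9 kcal/mol: a difference of 1.5 kcal/mol, and the 3-(trifluoromethyl)phenyl member lies lower.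

At B3LYP-D3(BJ)/def2-SVP, -36.6 kcal/mol is computed as the reaction energy of the 2-fluorophenyl member, -38.1 kcal/mol as that of the 3-(trifluoromethyl)phenyl member: the 3-(trifluoromethyl)phenyl member is lower in reaction energy by 1.5 kcal/mol.

On paper, the 3-(trifluoromethyl)phenyl member's reaction forwards and the 2-fluorophenyl member's backwards add up to an exchange, whose energy is the 3-(trifluoromethyl)phenyl member's reaction energy less the 2-fluorophenyl member's.

The shifts from B3LYP/def2-SVP to B3LYP-D3(BJ)/def2-SVP are +0.8 kcal/mol (the 2-fluorophenyl member) and +0.8 kcal/mol (the 3-(trifluoromethyl)phenyl member): the difference stays at -1.5 kcal/mol, the same to the tenth.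

For 154 counted pairs from 112 reactions of the class, this change of level shifts a reaction energy by 0.6 kcal/mol and the difference within a pair by 0.2 kcal/mol, median sizes; in eight pairs out of ten the difference changes by at most 0.8 kcal/mol; for the 129 pairs that can be ranked at B3LYP/def2-SVP, the ranking at B3LYP-D3(BJ)/def2-SVP is the same in 126, reversed in none and too close to call in 3; this pair is one of the pairs counted for the class.

Given a further pair from this class, the difference at B3LYP-D3(BJ)/def2-SVP can be put equal to the one at B3LYP/def2-SVP, a rule that is off by 0.8 kcal/mol or less eight times out of ten; the lower member stays the lower in 126 of 129 pairs that can be ranked; single reaction energies are shifted at least twice as much, 0.6 kcal/mol against 0.2 kcal/mol in the median; agreement between the two settings is counted; the accuracy of either level is a separate matter.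

The rule holds exactly here: the difference is the same to the tenth at both settings; and the 3-(trifluoromethyl)phenyl member keeps the lower reaction energy from B3LYP/def2-SVP to B3LYP-D3(BJ)/def2-SVP.

How often such an estimate holds was counted on some computed cases of the class; for further cases it may hold less often.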